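How high is the barrier for `O=[C:11]1[O:6][C@@H:1]2[CH:2]=[CH:7][C@@:5]1(Cl)[CH:4]=[C:8]2Br>>O=[C:11]=[O:6].Cl[c:5]1[cH:7][cH:2][cH:1][c:8](Br)[cH:4]1`, and what does its transition state look like?

On seeing these structures the forecaster thought of the six-membered ring of C1, C2, C7, C5, C4 and C8, which should become a benzene ring as the carbonyl bridge leaves as carbon dioxide. The forecaster argued that this new ring and so stable a small molecule would give the step a strong driving force. It concluded that the transition state should sit early.

Now read the drawing with me. C5 and C1 are the two bridgeheads of the bicycle. C5 carries the chlorine and C8 carries the bromine. C11 bears the carbonyl oxygen and is bonded to C5 and to O6, and O6 is bonded to C1. That two-atom bridge is what leaves, so C5-C11 and C1-O6 are the two bonds that break. C7-C2 and C4-C8 are the double bonds of the ring as drawn.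

The lengths of the two breaking bonds were the next thing to weigh. The forecaster reasoned that O6 would be a good leaving partner. The forecaster thought that C8, carrying the bromine, would support the new C2-C1 double bond. It expected C1-O6 to be the longer of the two bridge bonds at the transition state. The forecaster judged C5-C11 to be the stiffer bond, with the chlorine on C5 helping as that bond loosened. It expected that bond to stretch somewhat less.

The height came last in its reasoning. The forecaster thought that both halogens would slightly weaken the bicycle and trim the barrier. It reasoned that such bridged lactones should lose carbon dioxide readily, and it guessed a barrier from that.

Now let us go to the calculation, one question at a time.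

The step drawn here, read from left to right, is a retro-Diels-Alder loss of carbon dioxide from the bicyclic adduct of a 2-pyrone and an alkyne.

Take the carbon-carbon bridge bond to begin with. At the start of the path the bicycle has a C5-C11 distance of 1.57 Å at the reactant end of the path. The optimised saddle point has a C5-C11 distance of 1.84 Å at the transition state. The forecast of 2.05 Å for C5-C11 was 0.21 Å too long.

The carbon-oxygen bridge bond comes next. The bicycle has a C1-O6 distance of 1.46 Å at the reactant end of the path, and the saddle point has a C1-O6 distance of 1.86 Å at the transition state. The forecast of 2.20 Å for C1-O6 was 0.34 Å too long.

Lengths tell you only part of the story, so look also at how much bonding remains. Here the bond orders are of Wiberg's kind, in the IAO basis and the charges are IAO charges, at B3LYP-D3(BJ)/def2-SVP. The saddle point keeps C5-C11 with a bond order of 0.56 at the transition state and C1-O6 with a bond order of 0.49. The ring bonds at C5 carry C5-C7 with a bond order of 1.11 and C5-C4 with a bond order of 1.09. Those at C1 carry C2-C1 with a bond order of 1.15 and C1-C8 with a bond order of 1.14. The two bonds drawn double in the bicycle carry C7-C2 with a bond order of 1.71 and C4-C8 with a bond order of 1.68. The leaving fragment has O6-C11 with a bond order of 1.40.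

Two atoms of the bridge deserve a look for charge. The oxygen O6 carries a charge of -0.33 e on O6 at the reactant end of the path and a charge of -0.37 e on O6 at the transition state. The carbonyl carbon C11 carries a charge of 0.51 e on C11 at the reactant end of the path and a charge of 0.52 e on C11 at the transition state.

Now measure the progress of the two breaking bonds. C5-C11 has covered 36% of the way to its product bond order, and C1-O6 has covered 46% of the way to its product bond order. On average the two breaking bonds stand at 41% of their change in bond order. Along the path the bonds change in one stage. The blind forecast that the transition state would be early does not hold: this is a central transition state.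

That leaves your question about the height. Energies are given in electronic energy at ωB97M-V/def2-TZVP//B3LYP-D3(BJ)/def2-SVP in the gas phase, unless something else is named, and a barrier is counted from the minimum at the reactant end of the path. The calculation places the whole step at a reaction energy of -52.3 kcal/mol in electronic energy between the minima at the two ends of the path at ωB97M-V/def2-TZVP//B3LYP-D3(BJ)/def2-SVP in the gas phase. Going from the gas phase to the SMD (solvation model based on density) continuum model of acetonitrile at B3LYP-D3(BJ)/def2-SVP, in electronic energy, moves the barrier, counted from the reactant at its lowest located minimum, by 0.3 kcal/mol, which counts as about the same. Going from the gas phase to the SMD (solvation model based on density) continuum model of toluene at B3LYP-D3(BJ)/def2-SVP, in electronic energy, moves the barrier, counted from the reactant at its lowest located minimum, by 0.1 kcal/mol, which counts as about the same. For the height itself, with the saddle point and the minima on both sides kept as optimised at B3LYP-D3(BJ)/def2-SVP, the barrier in electronic energy above the minimum at the reactant end of the path in the gas phase comes to 14.6 kcal/mol at B3LYP-D3(BJ)/def2-SVP, 14.2 kcal/mol at B3LYP-D3(BJ)/6-31G(d), 20.4 kcal/mol at M06-2X/6-31G(d), 18.2 kcal/mol at ωB97X-D/def2-TZVP and 19.4 kcal/mol at ωB97M-V/def2-TZVP. The blind forecast of 27.0 kcal/mol for the barrier in electronic energy above the minimum at the reactant end of the path at ωB97M-V/def2-TZVP//B3LYP-D3(BJ)/def2-SVP in the gas phase was 7.6 kcal/mol too high.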